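`O=[C:2]=[CH2:8].c1coc([C:3]#[CH:5])c1`

C8-C5 and C2-C3 have to be made in `O=[C:2]=[CH2:8].c1coc([C:3]#[CH:5])c1>>O=[C:2]1[CH2:8][CH:5]=[C:3]1c1ccco1`, while C8-C2 and C3-C5 remain in place and each has to give up one unit of bond order. The step drawn here, read from left to right, is a [2+2] cycloaddition of a ketene with an alkyne to a cyclobutenone. The ketene `[CH2:8]=[C:2]=O` is the unsubstituted parent: an oxygen is double-bonded to C2, C2 is double-bonded to C8, and C8 is a methylene end carrying two hydrogens. C2 carries no hydrogen, and its two neighbours are the oxygen and C8. The alkyne `[CH:5]#[C:3]c1ccco1` is a terminal one: C5 carries a single hydrogen, and C3 carries a furan ring. That ring is five-membered, holds one oxygen and has no further substituent, and it is joined to C3 through the ring carbon next to the ring oxygen. Each partner thus brings two reacting atoms, C2 and C8 from the ketene, C3 and C5 from the alkyne. The methylene end C8 bonds to C5, the alkyne carbon bearing hydrogen, and the carbonyl carbon C2 bonds to C3, the alkyne carbon bearing the furan ring. C8-C2 drops to a single bond, and C3-C5 drops to a double bond. The product `O=[C:2]1[CH2:8][CH:5]=[C:3]1c1ccco1` has a new four-membered carbon ring: C2 holds its carbonyl oxygen and now bears C3, C8 is a ring methylene, and the ring double bond carries the furan ring on C3 and a hydrogen on C5. Both barriers are electronic energies in the gas phase, counted from the separated molecules, on geometries from B3LYP-D3(BJ)/def2-SVP. Between B3LYP/def2-SVP and B3LYP-D3(BJ)/def2-SVP this step's barrier moves by -5.1 kcal/mol: from 30.3 kcal/mol to 25.2 kcal/mol. Its class, 65 steps computed alike, has a median of -5.9 kcal/mol for that change, with eight of ten from -7.9 kcal/mol to -4.7 kcal/mol: this step lies inside that span. The barrier at B3LYP/def2-SVP with the class's median added came within 2.0 kcal/mol of the barrier at B3LYP-D3(BJ)/def2-SVP in eight of ten or more of these steps: allow for as much on a next step of the class. This step's own sum, 24.4 kcal/mol, misses its barrier at B3LYP-D3(BJ)/def2-SVP by 0.8 kcal/mol: within the allowance; without the median added the miss is 5.1 kcal/mol; this step is itself among the 65 steps counted.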